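The groups on the reacting atoms can be read straight off the drawing: `[Cl:2][C:8][Cl:7].CC(=O)[C:1]#[C:3]C(C)(C)C>>CC(=O)[C:1]1=[C:3](C(C)(C)C)[C@:8]1([Cl:2])[Cl:7]`. The step drawn here, read from left to right, is an addition of a singlet carbene to an alkyne (a cyclopropene forms).

Start with the carbene, `[Cl:2][C:8][Cl:7]`. Its carbon, C8, bears two chlorine atoms and nothing else, so it has two neighbours and no hydrogen. The other partner, `CC(=O)[C:1]#[C:3]C(C)(C)C`, is a ketone that also holds a carbon-carbon triple bond, and that triple bond lies between C1 and C3. Neither of these two carbons carries a hydrogen. C1 is bonded directly to the carbonyl carbon of an acetyl group, so a carbonyl group stands right next to this reacting atom. That carbonyl carbon bears its oxygen and a methyl group. C3 is bonded to the central carbon of a tert-butyl group, and that central carbon bears three methyl groups. Counting along the alkyne partner from one end, the chain runs methyl group, carbonyl carbon, C1, C3, then the central carbon of the tert-butyl group. The two ends of the triple bond therefore carry different groups.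

Now the changes that the drawing demands. Two bonds form in this step: C8-C1 is a new bond and C8-C3 is a new bond. Both run from the same atom, C8, one to each alkyne carbon, so C8 ends up joined to each end of the old triple bond. C1-C3 drops to a double bond. No bond breaks as drawn. The product, `CC(=O)[C:1]1=[C:3](C(C)(C)C)[C:8]1([Cl:2])[Cl:7]`, has a ring of three carbons with a double bond in it. In that product C8 has four neighbours: C1, C3 and its two chlorine atoms. C1 has three neighbours, C3, C8 and the carbonyl carbon of the acetyl group. C3 also has three neighbours: C1, C8 and the central carbon of the tert-butyl group. The acetyl group stays on C1 and the tert-butyl group stays on C3, and the carbonyl group is drawn alike on both sides of the arrow.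

Counted from the complex of the two partners, the energies are electronic, at B3LYP-D3(BJ)/def2-SVP in the gas phase; how far a bond has come is measured by the share made of its change in Wiberg bond order from end to end of the path. The barrier comes to 1.5 kcal/mol, the reaction energy to -68.3 kcal/mol. At the saddle point C8-C1 measures 2.64 Å (bond order 0.16) and C8-C3 measures 2.34 Å (bond order 0.18). On the mean the two forming bonds have come 15% of their way at the saddle point; the 45 steps of its class computed alike show a median of 26%, eight of ten between 18% and 31%: this step lies under the lower end of that span. These steps split at their median reaction energy, -66.8 kcal/mol: the more downhill half has its saddle points at a median of 26%, the other half at 24%: in this class the two halves do not part clearly; this step is of the more downhill half. Beside two other classes computed alike, from the most downhill on, each with its median reaction energy and the median of how far the bonds have come at its saddle points: this step's class, 45 steps: -66.8 kcal/mol, 26%; a 1,3-dipolar cycloaddition of an azide to an alkene, 434 steps: -21.0 kcal/mol, 35%; a cheletropic loss of sulfur dioxide from a 3-sulfolene to a diene, 408 steps: +1.1 kcal/mol, 54%. At the more reliable ωB97M-V/def2-TZVP the median reaction energy for the cheletropic loss of sulfur dioxide from a 3-sulfolene to a diene would be about +14 kcal/mol in place of +1.1 kcal/mol.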